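The methoxy member is `CC(=O)/[CH:7]=[N+:6](/C)[O-:9].CO/[CH:2]=[CH:3]/C>>CO[C@H:2]1[C@H:7](C(C)=O)[N:6](C)[O:9][C@@H:3]1C`, and the ethyl member is `CC(=O)/[CH:7]=[N+:6](/C)[O-:9].CC/[CH:2]=[CH:3]/C>>CC[C@@H:2]1[C@@H:7](C(C)=O)[N:6](C)[O:9][C@H:3]1C`.

The two reactions shown share their class: either one, taken from left to right as drawn, is a 1,3-dipolar cycloaddition of a nitrone to an alkene.

Both reactions share one nitrone on the left-hand side, `CC(=O)/[CH:7]=[N+:6](/C)[O-:9]`. In it, C7 carries an acetyl group and is double-bonded to N6, while N6 carries a methyl group and O9, with a formal positive charge on N6 and a formal negative charge on O9. Its partner on the left-hand side is an open-chain alkene with a double bond between C2 and C3, and C3 carries a methyl group in both members. The right-hand side of each reaction is a single molecule, a saturated ring of five atoms running C2, C7, N6, O9, C3, with no formal charges. This ring contains two bonds absent from the left-hand side: C7-C2 and O9-C3. The C7-N6 double bond drops to a single bond, and so does the C2-C3 double bond. The one group changed between the members stands on C2: a methoxy group, joined through its oxygen, in the methoxy member, and an ethyl group, joined through its methylene carbon, in the ethyl member. On each side, this group stands directly on an atom whose bonds change: on the left-hand side on a carbon of the double bond, and on the right-hand side on the ring carbon bonded to C7 and C3.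

A difference of 1.0 kcal/mol or less is too close to call; above that, the lower reaction energy is the more negative or less positive one; reactants and products keep the structures optimised at B3LYP-D3(BJ)/def2-SVP, where their harmonic frequencies are computed as well; the four reaction energies are computed at B3LYP-D3(BJ)/def2-SVP for the gas phase; for both members the reaction energy is taken between the separate, relaxed molecules of the two sides, right-hand side less left-hand side; a molecule's zero-point-corrected energy takes in, beside the electronic energy, the energy that its harmonic vibrations keep at absolute zero.

The methoxy member has a reaction energy of -26.6 kcal/mol in electronic energy, the ethyl member one of -29.0 kcal/mol, so that the ethyl member lies 2.4 kcal/mol lower.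

Taken in the zero-point-corrected energy, the reaction energy is -23.5 kcal/mol in the methoxy member's case and -25.1 kcal/mol in the ethyl member's, so that the ethyl member lies 1.6 kcal/mol lower.

Run the ethyl member's reaction forwards and the methoxy member's backwards, on paper: the energy of that exchange is the ethyl member's reaction energy less the methoxy member's.

On going from electronic energy to the zero-point-corrected energy the reaction energy of the methoxy member shifts by +3.1 kcal/mol, the one of the ethyl member by +3.9 kcal/mol: the difference goes from -2.4 kcal/mol to -1.6 kcal/mol, a change of 0.8 kcal/mol.

For this class the count runs over 542 pairs, which draw on 654 reactions: a reaction energy shifts by 4.2 kcal/mol in the median, a difference by 0.3 kcal/mol (sizes only); eight in ten differences change by 0.5 kcal/mol at most; a lower member is named in electronic energy in 389 pairs; in the zero-point-corrected energy that member stays lower in 383, gives way in none, and the call is too close in 6; the pairs counted for the class include this pair.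

If a further pair from the class is to be judged, estimate the difference in the zero-point-corrected energy by the one in electronic energy; eight times out of ten the two lie within 0.5 kcal/mol; in 383 of the 389 ranked pairs the lower member stays the same; a difference changes by 0.3 kcal/mol in the median, a reaction energy on its own shifts by 4.2 kcal/mol: at least twice as much; whether the harmonic treatment is right in itself, these counts do not say.

Held against that rule, this pair's difference changes by 0.8 kcal/mol, outside the rule's 0.5 kcal/mol; the ranking is the same both times: the ethyl member lies lower in electronic energy and in the zero-point-corrected energy.

How often such an estimate holds was counted on some computed cases of the class; for further cases it may hold less often.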